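Let us start with the ring of atoms in which the bonds change. Trace it with me in `[H]/N=C/[N:9]([NH2:6])[CH:8](N)[NH2:5]`: H6 sits on N6, N6 is bonded to N9, N9 to C8, C8 to N5, and when H6 reaches over to N5 you have closed a ring of five atoms: H6, N6, N9, C8, N5. The whole reaction is `[H]/N=C/[N:9]([NH2:6])[CH:8](N)[NH2:5]>>[H]/N=C/[N+:9](=[N:6]/[H])[CH-:8]N.[NH3:5]`.

What has to happen inside that ring? Read it off the drawn structures. N5-H6 forms. C8-N5 breaks. N6-H6 breaks. The amino group N5 picks up H6 and leaves as ammonia, `N`. What stays is `[H]/N=C/[N+:9]([CH-:8]N)=[N:6]/[H]`, drawn with a positive formal charge on N9, a negative one on C8, and a double bond from N9 to N6.

That leaves you with questions which the drawing alone cannot settle. How does the hydrogen travel: is it handed from N6 to N5 in one motion, or does one of its two bonds change while the other waits? Where on the path does the transition state lie? And how high is the climb?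

Two conventions, so that you know what the numbers mean. On energies: unless something else is named, an energy here is an electronic energy at B3LYP-D3(BJ)/def2-SVP in the gas phase, and a barrier is counted from the minimum at the reactant end of the path. On bonds: bond orders are Wiberg bond orders in the IAO basis.

Now walk the path from the reactant end. Look at where H6 stands and at how the carbon atom holds its amino group: 2% into the stretch of the path in which the bonds change, the electronic energy at B3LYP-D3(BJ)/def2-SVP in the gas phase stands at 5.4 kcal/mol above the minimum at the reactant end of the path; N5-H6 is 1.98 Å long (bond order 0.07), C8-N5 is 1.52 Å long (0.94), N6-H6 is 1.03 Å long (0.85).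

What do you watch from here on? Keep your eye on three things: the distance from H6 to the nitrogen it is heading for, the distance from H6 to the nitrogen it starts on, and the link between C8 and the departing nitrogen. Where is the top of the path? In the calculation the transition state comes at 57% of the stretch of the path in which the bonds change. Look at the same three bonds there: 57% into the stretch of the path in which the bonds change, the electronic energy at B3LYP-D3(BJ)/def2-SVP in the gas phase stands at 44.4 kcal/mol above the minimum at the reactant end of the path; N5-H6 is 1.14 Å long (bond order 0.63), C8-N5 is 2.04 Å long (0.39), N6-H6 is 1.54 Å long (0.30).

Compare the entries for yourself, bond by bond.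

How high is the top, then? Along this path the calculation gives a barrier in electronic energy above the minimum at the reactant end of the path at B3LYP-D3(BJ)/def2-SVP in the gas phase that comes to 44.4 kcal/mol. On the same geometries, a second calculation gives a barrier in electronic energy above the minimum at the reactant end of the path at ωB97M-V/def2-TZVP//B3LYP-D3(BJ)/def2-SVP in the gas phase that comes to 49.3 kcal/mol.

One question is still open, the one about the hydrogen and its two nitrogen neighbours. The calculation finds that along the path N5-H6 and N6-H6 change together.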